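Two small molecules meet here, `O[CH:6]=[O:5]` and `N/[N:1]=[CH:8]/N`. In the acid, C6 carries a hydroxyl group and a hydrogen and is doubly bonded to O5. In the other partner, C8 carries an amino group and a hydrogen and is doubly bonded to N1, and N1 bears an amino group of its own. The product is `N[N:1]1[O:5][C@@H:6](O)[C@@H:8]1N`, a ring of four atoms as drawn.

Which bonds must change? C8-C6 forms and N1-O5 forms. C8-N1 drops to a single bond, and C6-O5 drops to a single bond as well. At the transition state the reacting atoms form a ring of four atoms.

What would one expect from the structures alone? The forecaster reasoned that C6 should attract electron density because two oxygens sit on it. It reasoned that the nitrogen lone pairs could push density toward C8, so that C8 would reach for C6 at the outset. The forecaster thought that O5 would take on negative charge meanwhile and would close onto N1 only afterwards. The nitrogen-oxygen bond was thought to be weak and made between two atoms with lone pairs, so it should trail. Its closure was expected to look like a second, separate stage. The forecaster argued that the barrier should be raised by the small ring, by the lost conjugation of the acid carbonyl with its hydroxyl, and by the trade of two pi bonds for a weak new bond. The transition state was expected to lie late on the path.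

Now to the path itself, and two conventions are needed beforehand. For the energies, barriers are counted from the complex of the two partners; unless something else is named they are given in electronic energy, in the gas phase, at B3LYP-D3(BJ)/def2-SVP. For the bonds, bond orders are Wiberg bond orders in the IAO basis and charges are IAO charges.

Where do the four atoms stand at the reactant end of the stretch? In the calculation, at 1% of the stretch of the path in which the bonds change the electronic energy at B3LYP-D3(BJ)/def2-SVP in the gas phase is 15.8 kcal/mol above the complex of the two partners, with C8-C6 at 2.29 Å (bond order 0.09), N1-O5 at 2.63 Å (0.03).

How high is the top? The path passes over a barrier of 66.8 kcal/mol in electronic energy above the complex of the two partners at B3LYP-D3(BJ)/def2-SVP in the gas phase. On the same geometries the second method yields a barrier of 66.7 kcal/mol in electronic energy above the complex of the two partners at ωB97M-V/def2-TZVP//B3LYP-D3(BJ)/def2-SVP in the gas phase. As for the height, the blind forecast of 42.0 kcal/mol for the barrier in electronic energy above the complex of the two partners at B3LYP-D3(BJ)/def2-SVP in the gas phase lies 24.8 kcal/mol under the calculated value.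

Where along the stretch does this top lie? The transition state lies at 54% of the stretch of the path in which the bonds change. On its position: the blind forecast that the transition state would be late holds: judged by how far the bond changes have come, the transition state is late.

Do the two new bonds come in a sequence? The forecast that C8-C6 would change before N1-O5 along the path holds: along the path C8-C6 changes before N1-O5.

And is the path divided? Regarding its shape, the forecast that the path would run in two stages does not hold: along the path the bonds change in one stage.

What remains to look at is the product end, with both new bonds in the closed ring: at 100% of the stretch of the path in which the bonds change the electronic energy at B3LYP-D3(BJ)/def2-SVP in the gas phase is 52.5 kcal/mol above the complex of the two partners, with C8-C6 at 1.53 Å (bond order 0.93), N1-O5 at 1.65 Å (0.75).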